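`FC(F)(F)c1ccc(-c2cc[n:9][c:8]([N:5]=[N+:4]=[N-:1])c2)cc1`

One bond has to be made here, N9-N1, and none has to be broken: the ring nitrogen N9 takes hold of the terminal azide nitrogen N1. In the same step C8-N5, a single bond as drawn in the starting material, gains double-bond character. N1 and N4 stay bonded to each other, now as neighbours in a ring.

The starting material is `FC(F)(F)c1ccc(-c2cc[n:9][c:8]([N:5]=[N+:4]=[N-:1])c2)cc1`. Its core is a pyridine ring, with N9 as the ring nitrogen and C8 as the ring carbon right next to it. C8 carries the azide group, a chain of three nitrogens: N5 sits on C8, N4 is the middle atom with a formal plus charge, and N1 is the end atom with a formal minus charge. N9, C8, N5, N4 and N1 make an open chain of five atoms in the starting material.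

The product is `FC(F)(F)c1ccc(-c2cc[n:9]3[n:1][n:4][n:5][c:8]3c2)cc1`. Its new ring is a tetrazole ring with five members, one carbon and four nitrogens, and it is fused to the old six-membered ring. C8 and N9 are the two atoms shared by both rings. The formal charges of the azide group are gone from the product as drawn.

The only other substituent on the pyridine ring is a phenyl ring. C8 has an unsubstituted ring carbon as its neighbour, and the next carbon along, para to N9, bears that phenyl ring. The phenyl ring in turn carries a trifluoromethyl group at its para position. Both groups end up in the product as they began: the phenyl ring stays on the same carbon of the six-membered ring, para to N9, and the trifluoromethyl group stays on the phenyl ring.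

57 reactions that we have computed ourselves make up a card of this reaction's class: each, as drawn, an azide-tetrazole ring closure, each with a path that joins its two ends; all of them start from a 2-azidopyridine with a group at position 4. A barrier counts from the minimum at the reactant end of the path; all energies are electronic, at ωB97M-V/def2-TZVP//B3LYP-D3(BJ)/def2-SVP in the gas phase. Eight of ten barriers of the card lie between 19.7 kcal/mol and 20.4 kcal/mol; the median is 20.1 kcal/mol. Tried on its own members, each left out in turn, the median of the others misses the calculated barrier by 0.2 kcal/mol on the mean; 100% of these estimates lie within two kcal/mol. Made without this reaction, the estimate is 20.1 kcal/mol. The calculation gives a barrier of 20.3 kcal/mol. That lies at the upper edge of the span of the card's middle eight tenths. At 0.2 kcal/mol too low, the estimate's miss is about as large as the card's mean error of 0.2 kcal/mol. At the saddle point, N9-N1: between 1.97 Å and 1.99 Å in eight of ten of the card's reactions, 1.98 Å by the card's estimate, 1.97 Å in the calculation. By how far its bonds have changed, this is an early transition state.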